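The question is what "the barrier" means for the step `c1ccc([C:2]#[N+:5][S-:8])cc1.C1CC1[C:1]#[CH:4]>>c1ccc(-[c:2]2[n:5][s:8][cH:4][c:1]2C2CC2)cc1` and how high it stands. On the left, a phenyl group sits on C2 at one end of the chain C2, N5, S8. A cyclopropyl group sits on C1 of the alkyne, and the other alkyne carbon, C4, carries a hydrogen. The step drawn here, read from left to right, is a 1,3-dipolar cycloaddition of a nitrile sulfide to an alkyne. Two bonds form, C2-C1 and S8-C4. The ring of the product holds five atoms.

The forecaster reasoned that the dipole should be very reactive because of a weak nitrogen-sulfur linkage and a small frontier orbital gap. It expected the phenyl group on C2 to lower that reactivity slightly through delocalization. The forecaster judged that bending the dipole would cost something and that bending the alkyne would cost more. The forecaster reasoned that two pi bonds would be traded for two new sigma bonds. It expected the weak nitrogen-sulfur bond of the high-energy dipole to make the reaction strongly downhill.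

Fixing the convention, unless the sentence names something else, read every energy as electronic energy at ωB97M-V/def2-TZVP on geometries from B3LYP-D3(BJ)/def2-SVP in the gas phase and every barrier as measured from the separated molecules. On that convention the calculation places the saddle point at a barrier of 12.2 kcal/mol in electronic energy above the separated molecules at ωB97M-V/def2-TZVP//B3LYP-D3(BJ)/def2-SVP in the gas phase. The blind forecast of 12.0 kcal/mol for the barrier in electronic energy above the separated molecules at ωB97M-V/def2-TZVP//B3LYP-D3(BJ)/def2-SVP in the gas phase came out 0.2 kcal/mol too low, which counts as a hit.

That figure is one of several for the same saddle point. With zero-point energy included, the step shows a barrier of 12.8 kcal/mol in electronic energy with zero-point energy above the separated molecules at ωB97M-V/def2-TZVP//B3LYP-D3(BJ)/def2-SVP in the gas phase. Enthalpy gives a barrier of 12.6 kcal/mol in enthalpy above the separated molecules at ωB97M-V/def2-TZVP//B3LYP-D3(BJ)/def2-SVP in the gas phase. The next quantity is the one that enters the rate of a step: the height of the saddle point over its starting state once temperature and concentration are counted in. Harmonic free energy brings a barrier of 24.5 kcal/mol in free energy (harmonic, 1 atm) above the separated molecules at ωB97M-V/def2-TZVP//B3LYP-D3(BJ)/def2-SVP in the gas phase. A change of standard state in that harmonic treatment gives a barrier of 22.6 kcal/mol in free energy (harmonic, 1 M) above the separated molecules at ωB97M-V/def2-TZVP//B3LYP-D3(BJ)/def2-SVP in the gas phase. Handling the low modes after Grimme gives a barrier of 25.6 kcal/mol in free energy (low modes after Grimme, 1 atm) above the separated molecules at ωB97M-V/def2-TZVP//B3LYP-D3(BJ)/def2-SVP in the gas phase. The same handling at the other standard state gives a barrier of 23.7 kcal/mol in free energy (low modes after Grimme, 1 M) above the separated molecules at ωB97M-V/def2-TZVP//B3LYP-D3(BJ)/def2-SVP in the gas phase.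

So far every barrier has started from the separated molecules. Another zero is the complex of the two partners. Counted from there, the step shows a barrier of 18.2 kcal/mol in electronic energy above the complex of the two partners at ωB97M-V/def2-TZVP//B3LYP-D3(BJ)/def2-SVP in the gas phase. That same zero also carries a barrier of 19.5 kcal/mol in free energy (low modes after Grimme, 1 M) above the complex of the two partners at ωB97M-V/def2-TZVP//B3LYP-D3(BJ)/def2-SVP in the gas phase. How far apart do the two zeros lie? Counted from the complex of the two partners the barrier in electronic energy at B3LYP-D3(BJ)/def2-SVP in the gas phase is 7.1 kcal/mol higher than counted from the separated molecules. Keep basis-set superposition in mind: with a double-zeta basis, partners that sit close use each other's basis functions, so the complex and the saddle point both come out a few kcal/mol too low relative to the separated molecules.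

Where does the step lead? The path ends at a reaction energy of -78.7 kcal/mol in electronic energy between the minima at the two ends of the path at ωB97M-V/def2-TZVP//B3LYP-D3(BJ)/def2-SVP in the gas phase. The geometry level has a reaction energy of -70.5 kcal/mol in electronic energy between the minima at the two ends of the path at B3LYP-D3(BJ)/def2-SVP in the gas phase. The separate molecules show a reaction energy of -84.6 kcal/mol in electronic energy between the separate, relaxed molecules of the two sides at ωB97M-V/def2-TZVP//B3LYP-D3(BJ)/def2-SVP in the gas phase. The blind forecast of -75.0 kcal/mol for the reaction energy in electronic energy between the separate, relaxed molecules of the two sides at ωB97M-V/def2-TZVP//B3LYP-D3(BJ)/def2-SVP in the gas phase came out 9.6 kcal/mol too high.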